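One bond has to be made and one has to be broken in `C[Si](C)(C)O[C:7](=[CH2:6])[CH2:5][O:1][C:3]#[N:9]>>C[Si](C)(C)O[C:7]([CH2:6][N:9]=[C:3]=[O:1])=[CH2:5]`. N9-C6 forms. O1-C5 breaks. The step drawn here, read from left to right, is a [3,3]-sigmatropic rearrangement of an allylic cyanate or thiocyanate to an isocyanate or isothiocyanate. The left-hand structure is an allylic cyanate that is also a silyl enol ether. Its three-carbon skeleton runs C5, C7, C6: C5 is a methylene carbon bonded to O1, C7 carries the trimethylsilyloxy group, and C6 is a terminal methylene carbon joined to C7 by a double bond. O1 links C5 to C3, and a triple bond joins C3 to N9; these three atoms are the cyanate group. The right-hand structure is its isomer, an allylic isocyanate that is again a silyl enol ether. Here N9 stands on C6, the atoms N9, C3 and O1 are the isocyanate group, with a double bond on each side of C3, and C5 is now the terminal methylene carbon. Both structures are neutral and carry no formal charges.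

Four other bonds change their order in the same step. C3-O1 rises to a double bond, and N9-C3 drops to a double bond. C5-C7 rises to a double bond, and C7-C6 drops to a single bond, so the carbon-carbon double bond passes from the C6 side of C7 to the C5 side.

In the reactant the six reacting atoms make up an open chain in the order C6, C7, C5, O1, C3, N9. The new bond N9-C6 joins the two ends of this chain, and O1-C5, the middle link of the chain, breaks. C5 and C6 each bear two hydrogens in both structures, and C3 and N9 bear none. The one group on the reacting atoms that lies outside this chain is the trimethylsilyloxy group on C7. Its oxygen is bonded to C7 and to a silicon atom that carries three methyl groups, and it stands on C7 in both structures. At the saddle point the reacting atoms N9, C3, O1, C5, C7 and C6 form a ring of six atoms.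

Energies are electronic, at B3LYP-D3(BJ)/def2-SVP in the gas phase, counted from the minimum at the reactant end of the path; how far a bond has come means the share made of its change in Wiberg bond order between the path's two ends. The step has a barrier of 17.0 kcal/mol and a reaction energy of -32.5 kcal/mol. The saddle point has N9-C6 at 2.48 Å (bond order 0.17) and O1-C5 at 2.06 Å (bond order 0.34). On the mean the two forming and breaking bonds have come 39% of their way at the saddle point; the 162 steps of its class computed alike show a median of 38%, eight of ten between 34% and 41%: this step lies inside that span. Cut in two at their median reaction energy, -29.8 kcal/mol, these steps part so: the more downhill half has its saddle points at a median of 36%, the other half at 40%: in this class the bonds have come less far at the saddle points of the more downhill steps; this step is of the more downhill half. Over 87 classes computed alike the classes' saddle points lie at a median of 27% in the most downhill third of the classes, by their median reaction energies (-107.9 kcal/mol to -31.5 kcal/mol), of 39% in the middle third and of 51% in the third at the uphill end (-9.5 kcal/mol to +39.7 kcal/mol); this step's class, at -29.8 kcal/mol, stands in the middle third; for related steps textbooks know this direction, the more downhill the earlier the saddle point, as the Hammond postulate.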